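Student: Which bonds change in `C/[CH:8]=[C:3](\C)[C:6](N)=[C:7](N)N>>C[CH:8]1[C:7](N)(N)[C:6](N)=[C:3]1C`, and what barrier does the step have?

Tutor: Take the bonds by their labels. C7-C8 has to be made: in the reactant these two carbons have no bond between them. C3-C8 and C6-C7 each drop to a single bond, and C6-C3 rises to a double bond. A carbon-carbon bond forms, a carbon-carbon single bond becomes a double bond and two carbon-carbon double bonds become single bonds: this step and the other members of its class, steps that start from one molecule, taken from a public data set and computed anew, share this pattern of bonds. Of a structure only the changing bonds, and which of them have an atom in common, decide on membership; 10 non-hydrogen atoms is the largest member's size.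

The reactant is an open-chain diene, with the four reacting carbons joined in the line C8, C3, C6, C7. Its two double bonds, C3-C8 and C6-C7, stand on either side of the single bond C6-C3, and C8 and C7 are the ends of the diene. C8 carries one hydrogen and a methyl group. C3 carries a methyl group. C6 carries one amino group, and C7 carries two, which leaves C7 with no hydrogen.

The product is a cyclobutene, a ring of four carbons closed by the new bond C7-C8. In it C7 is a saturated ring carbon bearing both amino groups, C8 is a saturated ring carbon bearing its hydrogen and methyl group, and the ring's double bond has the amino group of C6 at one end and the methyl group of C3 at the other.

One level throughout, B3LYP-D3(BJ)/def2-SVP, gas phase, geometries and harmonic frequencies included; in this class one molecule passes through the saddle point; each barrier is taken from the minimum at the reactant end of the path. A barrier with zero-point energy is the electronic barrier plus the change in the energy that vibrations retain at absolute zero. The electronic barrier of this step, 34.3 kcal/mol, becomes 32.7 kcal/mol with zero-point energy: the correction amounts to -1.6 kcal/mol. 344 steps of the class are counted: their median correction is -1.3 kcal/mol, and four of five run from -1.8 kcal/mol to -0.8 kcal/mol; this step's correction lies inside that range. The rule to carry over: electronic barrier less 1.3 kcal/mol gives the barrier with zero-point energy, within 0.5 kcal/mol for at least four in five counted steps. What the median correction gives here, 33.0 kcal/mol, misses the computed 32.7 kcal/mol by 0.3 kcal/mol: inside the margin.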